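In `C/[N:1]=[N+:2](/[O-:4])[C:6](C)=O>>C/[N:1]=[N:2]/[O:4][C:6](C)=O` a methyl group sits on N1 and an acetyl group sits on N2, bonded there through its carbon C6. The bonds that change in this step: a carbon-oxygen bond forms and a carbon-nitrogen bond breaks; the members of its class, steps that start from one molecule, drawn from a public data set and recomputed here, share this pattern. Membership goes by the changing bonds and by which of them share an atom, not by what else the molecule bears; the largest member has 10 non-hydrogen atoms. The reactant is a neutral molecule built around two bonded nitrogen atoms. N1 bears its methyl group and is double-bonded to N2. N2 has three neighbours, N1, O4 and C6, and carries a formal positive charge. O4 is bonded to N2 alone and carries a formal negative charge, which puts the two charges on adjacent atoms. C6 is the carbonyl carbon of the acetyl group: besides N2 it holds a methyl group and a carbonyl oxygen, and that oxygen carries no label. In this one step C6-N2 breaks and C6-O4 forms. At the saddle point C6, N2 and O4 form a ring of three atoms, with N1 outside it. The product is an isomer of the reactant, and its new C6-O4 bond makes O4 the ester oxygen of an acetate group, standing between N2 and C6. N2 now has two neighbours, N1 and O4, and both N2 and O4 are free of formal charge. Counted from the minimum at the reactant end of the path: electronic energies, gas phase, geometries from B3LYP-D3(BJ)/def2-SVP throughout. This step's barrier reads 19.2 kcal/mol at B3LYP/def2-SVP and 20.5 kcal/mol at B3LYP-D3(BJ)/def2-SVP, a move by +1.3 kcal/mol. The class's own record, 145 steps computed alike: a median move of +0.8 kcal/mol, eight of ten from +0.2 kcal/mol to +1.2 kcal/mol: this step lies over the upper end of that span. What carries over to a next step computed alike is the barrier at B3LYP/def2-SVP plus the class's median, with an allowance of 0.6 kcal/mol, as an estimate of the barrier at B3LYP-D3(BJ)/def2-SVP: the sum lay that near in eight of ten or more of the steps counted. Two distances for this step: 1.3 kcal/mol between its barriers at B3LYP/def2-SVP and at B3LYP-D3(BJ)/def2-SVP as they stand, 0.5 kcal/mol once the median is added (20.0 kcal/mol): the latter is within the allowance; the allowance is the longer of the span's two sides from the median, so a step beyond the end nearer the median can still lie within the allowance. This step belongs to the 145 steps counted.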